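What the forecaster could see in this case was limited to the drawn structures, the bonds that change, the level, the medium and what was asked. It had no energy, no distance and no charge from the calculation in hand. The reaction as drawn is `Clc1ccc([N:2]=[N+:7]=[N-:9])cc1.CC(C)[C:4]#[C:1]C>>CC(C)[c:4]1[n:2](-c2ccc(Cl)cc2)[n:7][n:9][c:1]1C`. The step drawn here, read from left to right, is a 1,3-dipolar cycloaddition of an azide to an alkyne. Partner A is `[N-:9]=[N+:7]=[N:2]c1ccc(Cl)cc1`, which bears N2, N7 and N9, and partner B is `C[C:1]#[C:4]C(C)C`, which bears C1 and C4. The drawing settles the connectivity: N2 carries the para-chlorophenyl ring, N7 is the central nitrogen of the azide and N9 its terminal one, while C4 bears the isopropyl group and C1 the methyl group. Two bonds form, N2-C4 and N9-C1, and a ring of five atoms closes in the product. How long are the two forming bonds at the saddle point, where on the path does that point lie, and how high?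

The forecaster reasoned that the isopropyl group next to the aryl-bearing nitrogen would hold back the bond between them. It mistook the terminal nitrogen for the more nucleophilic end, which in an azide is the substituted nitrogen, and it expected the bond from the terminal nitrogen to the methyl-bearing carbon to be the shorter and more advanced of the two. The forecaster expected a strongly exothermic step on the way from a high-energy azide and a triple bond to the product ring. It concluded that the transition state should lie early. The forecaster reasoned that an alkyne without electron-withdrawing activation would offer only a weak frontier orbital interaction, and it expected no lowering of the barrier from that side. The forecaster judged that the aryl group would do little to change this.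

The calculation then takes up these points one at a time. The optimised saddle point has a single imaginary frequency of 374i cm-1, and the path runs in one stage. For the bond to the isopropyl-bearing carbon, the optimised structure has an N2-C4 distance of 2.30 Å at the transition state. The forecast of 2.25 Å for N2-C4 was 0.05 Å too short, which counts as a hit. The bond at the other end of the ring comes out with an N9-C1 distance of 2.10 Å. The forecast of 2.15 Å for N9-C1 was 0.05 Å too long, which counts as a hit. The closed ring gives the scale for these distances, with an N2-C4 distance of 1.37 Å at the product end of the path and an N9-C1 distance of 1.37 Å.

The next question concerns the electrons of the reacting bonds. By bond order is meant the Wiberg bond order in the IAO basis, by charge the IAO charge, at B3LYP-D3(BJ)/def2-SVP. On that measure the forming bonds show an N2-C4 bond order of 0.23 at the transition state and an N9-C1 bond order of 0.33. Within the azide and the alkyne the calculation has an N2-N7 bond order of 1.40, an N7-N9 bond order of 2.10 and a C4-C1 bond order of 2.45. Counted as progress, N2-C4 has covered 19% of the way to its product bond order, while N9-C1 has covered 25% of the way to its product bond order. On average the two forming bonds stand at 22% of their change in bond order, with a synchronicity of 0.87 at the transition state. The blind forecast that the transition state would be early holds: the saddle point is early. Across the forming bonds, partner A has taken up 0.08 e of charge at the transition state, and partner B has given up 0.08 e of charge at the transition state.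

Energies come last. Unless something else is named, an energy here is an electronic energy at ωB97M-V/def2-TZVP on geometries from B3LYP-D3(BJ)/def2-SVP in the gas phase and a barrier is counted from the separated molecules. The step as a whole comes to a reaction energy of -69.2 kcal/mol between the separate, relaxed molecules of the two sides, in electronic energy at ωB97M-V/def2-TZVP//B3LYP-D3(BJ)/def2-SVP in the gas phase. The climb to the saddle point has its price in the deformation of the two molecules: the electronic distortion energy of partner A at B3LYP-D3(BJ)/def2-SVP in the gas phase, 20.2 kcal/mol, is larger than that of partner B, 10.2 kcal/mol. Against this cost stands an electronic interaction energy of -16.3 kcal/mol between the two distorted partners at the transition state at B3LYP-D3(BJ)/def2-SVP in the gas phase. Now the barrier itself. With the saddle point and the minima on both sides kept as optimised at B3LYP-D3(BJ)/def2-SVP, the barrier in electronic energy above the separated molecules in the gas phase comes to 14.0 kcal/mol at B3LYP-D3(BJ)/def2-SVP, 19.8 kcal/mol at M06-2X/6-311+G(d,p), 18.5 kcal/mol at ωB97X-D/def2-SVP, 21.9 kcal/mol at ωB97X-D/def2-TZVP and 19.9 kcal/mol at ωB97M-V/def2-TZVP. The blind forecast of 27.0 kcal/mol for the barrier in electronic energy above the separated molecules at ωB97M-V/def2-TZVP//B3LYP-D3(BJ)/def2-SVP in the gas phase was 7.1 kcal/mol too high.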